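As drawn in `c1(NCCCNC(=O)N(c2[c:9]cc(cc2OC)[N+]([O-])=O)C[CH:6]=[CH2:4])c2c(ncc1)cc(Cl)cc2>>c12c(OC)cc(c[c:9]1[CH2:4][CH:6]CN2C(NCCCNc1ccnc2cc(Cl)ccc21)=O)[N+](=O)[O-]`, C9 is a ring carbon that carries no hydrogen and bears the unpaired electron. C9 has two ring neighbours: a carbon bearing hydrogen, which adjoins the carbon with the nitro group, and the carbon bearing the nitrogen. The methoxy group stands on the next ring carbon beyond that nitrogen-bearing carbon. The nitrogen carries two further groups. One is a carbonyl group, which leads through a second nitrogen and a three-carbon chain to a chlorinated quinoline unit. The other is the allyl group: a methylene joined to C6, with C6 double-bonded to the terminal carbon C4.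

Comparing the two structures, C4-C9 forms and C4-C6 becomes a single bond. In the product, the unpaired electron stands on C6, inside a new ring made up of C9, C4, C6, the methylene, the nitrogen and the ring carbon bearing it. In kind, the step is a closure of a six-membered ring by an aryl radical on an allyl group.

How far apart are C4 and C9 at the saddle point, and how far has the double bond stretched there? In the reactant, the double bond shows C4-C6 at 1.33 Å at the start of the path. For the forming bond, the calculation returns a C4-C9 length of 2.31 Å at the saddle, beside C4-C6 of length 1.35 Å at the transition state. The product carries a C4-C9 separation of 1.51 Å at the product end of the path and C4-C6 measuring 1.49 Å at the product end.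

How high is the barrier, and what is the energy of the whole step? The energies and structures were computed with OrbMol v2, which is a neural network potential. For what comes next, the zero is the path's first minimum, with gas-phase electronic energy. The ring closure has a barrier of 4.7 kcal/mol. The step as a whole comes to a -40.5 kcal/mol reaction energy, between the path's two minima. One initial conformer lies behind the barrier. The potential was trained to match ωB97M-V in def2-TZVPD.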